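What happens, atom by atom, when methanol meets this imine?

Begin with the groups on the reacting atoms as drawn: `[CH3:6][OH:7].CC(C)C[N:8]=[CH2:1]>>[CH2:6]=[O:7].CC(C)C[NH:8][CH3:1]`. As drawn, from left to right, this step is an uncatalysed transfer of two hydrogens from an alcohol to an imine. The alcohol is methanol: C6 bears H6 and two further hydrogens, and O7 bears H7. The imine has a methylene end, C1, with two hydrogens of its own, double-bonded to N8, and N8 carries an isobutyl group, attached through that group's methylene carbon. On the product side stand formaldehyde, made up of C6, its two remaining hydrogens and O7, and an amine in which N8 bears the former H7, the isobutyl group and C1, now a methyl carbon. Two bonds are new there: H6-C1 and H7-N8. Two are gone: H6-C6 and O7-H7. C6-O7 rises to a double bond, and C1-N8 drops to a single bond.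

Only the level of the energy changes: the geometries are those of B3LYP-D3(BJ)/def2-SVP; reaction energies are differences between the separate, relaxed molecules of the two sides; the comparison is of electronic energies in the gas phase. From B3LYP-D3(BJ)/def2-SVP to B3LYP-D3(BJ)/def2-TZVP this step's reaction energy goes from -4.4 kcal/mol to -1.7 kcal/mol; that is a shift of +2.7 kcal/mol. For this class (168 counted steps), the median shift is +2.1 kcal/mol, with eight of ten between +1.2 kcal/mol and +3.2 kcal/mol; among those counted, this step lies inside that span. For a further step in this class, add 2.1 kcal/mol to the value at B3LYP-D3(BJ)/def2-SVP, and the result estimates its reaction energy at B3LYP-D3(BJ)/def2-TZVP, with a margin of 1.1 kcal/mol (how far the span above reaches from its median); what the margin covers is the shift's spread among the counted steps, not the error of either level. Applied to this step, the rule turns -4.4 kcal/mol into -2.3 kcal/mol (plus 2.1 kcal/mol); the calculation at B3LYP-D3(BJ)/def2-TZVP has -1.7 kcal/mol; 0.6 kcal/mol apart, inside the margin.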